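`[CH:1]#[N+:5][NH-:2].c1coc([C:7]#[CH:6])c1>>c1coc(-[c:7]2[cH:1][n:5][nH:2][cH:6]2)c1`

`[CH:1]#[N+:5][NH-:2].Fc1cc(F)cc([C:7]#[CH:6])c1>>Fc1cc(F)cc(-[c:7]2[cH:1][n:5][nH:2][cH:6]2)c1`

The pair shown is made of two reactions of a single class: each time, from left to right as drawn, a 1,3-dipolar cycloaddition of a nitrile imine to an alkyne.

The single change between the two structures is the group on C7: a 2-furyl group in the 2-furyl member, a 3,5-difluorophenyl group in the 3,5-difluorophenyl member. On the left-hand side of each reaction stand two separate molecules: the nitrile imine, with C1 triply bonded to N5, N5 bonded to N2, a formal positive charge on N5 and a formal negative charge on N2; and the alkyne, with C7 triply bonded to C6. On the right-hand side stands one neutral molecule, holding a five-membered ring of C7, C1, N5, N2 and C6. In both reactions the right-hand side has two bonds that the left-hand side lacks: C1-C7 and N2-C6. The triple bonds C1-N5 and C7-C6 are gone, each pair of atoms remaining joined within the ring, and the two formal charges are gone as well. The varied group sits directly on C7, an atom whose bonds change: on an alkyne carbon on the left, on a ring carbon on the right. In the 2-furyl group, the carbon bonded to C7 has the ring oxygen as a neighbour. In the 3,5-difluorophenyl group, the two fluorine atoms sit further off, each two ring positions from the carbon bonded to C7.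

Lower means further towards the negative; at 1.0 kcal/mol or less apart, two reaction energies are too close to call; only the level changes; the reaction energies stay electronic and in the gas phase; at neither level is a structure relaxed again: reactants and products stand as optimised at B3LYP-D3(BJ)/def2-SVP; either member's reaction energy is a difference between the separate, relaxed molecules of the two sides: right-hand side less left-hand side.

At B3LYP/def2-SVP the 2-furyl member shows a reaction energy of -106.5 kcal/mol, the 3,5-difluorophenyl member one of -105.0 kcal/mol: the 2-furyl member is lower in reaction energy by 1.5 kcal/mol.

At B3LYP-D3(BJ)/def2-SVP the reaction energy of the 2-furyl member is -111.3 kcal/mol and that of the 3,5-difluorophenyl member -110.3 kcal/mol: a difference of 1.0 kcal/mol, too close to call.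

The 3,5-difluorophenyl member's reaction energy less the 2-furyl member's equals the energy of an exchange on paper, in which the 3,5-difluorophenyl member's reaction runs forwards and the 2-furyl member's backwards.

As the level changes, the 2-furyl member's reaction energy shifts by -4.8 kcal/mol, the 3,5-difluorophenyl member's by -5.3 kcal/mol; the difference reads +1.5 kcal/mol at B3LYP/def2-SVP and +1.0 kcal/mol at B3LYP-D3(BJ)/def2-SVP and so changes by 0.5 kcal/mol.

For 190 counted pairs from 199 reactions of the class, a reaction energy shifts by 7.4 kcal/mol in the median, a difference by 0.5 kcal/mol (sizes only); eight in ten differences change by 1.1 kcal/mol at most; ranking is possible at B3LYP/def2-SVP for 147 pairs: at B3LYP-D3(BJ)/def2-SVP the ranking comes out the same in 132, opposite in none, too close to call in 15; the pairs counted for the class include this pair.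

Given a further pair from this class, the difference at B3LYP-D3(BJ)/def2-SVP can be put equal to the one at B3LYP/def2-SVP, a rule that is off by 1.1 kcal/mol or less eight times out of ten; the ranking is kept in 132 of 147 ranked pairs; one reaction energy alone shifts by 7.4 kcal/mol in the median, at least double the 0.5 kcal/mol of a difference; the counts compare one setting with the other and give no verdict on either level.

This pair: a change of 0.5 kcal/mol in the difference, within the 1.1 kcal/mol that covers eight pairs in ten; the 2-furyl member lies lower at B3LYP/def2-SVP, while at B3LYP-D3(BJ)/def2-SVP no lower member can be named.

How often such an estimate holds was counted on some computed cases of the class; for further cases it may hold less often.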